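In `CC(=O)N(C)c1cc[c:1](-[c:6]2[n:9][o:5][c:4](=O)[o:8]2)cn1>>CC(=O)N(C)c1cc[c:1]([N:9]=[C:6]=[O:8])cn1.O=[C:4]=[O:5]` the bond C1-N9 forms, and the bonds C1-C6, N9-O5 and C4-O8 break. The step drawn here, read from left to right, is a loss of carbon dioxide from a dioxazolone to an isocyanate (the Lossen type).

The reactant `CC(=O)N(C)c1cc[c:1](-[c:6]2[n:9][o:5][c:4](=O)[o:8]2)cn1` is a pyridine that carries a five-membered ring on C1 through the C1-C6 bond. That ring runs from C6 to N9, O5, C4 and O8 and closes back on C6; C6 is double-bonded to N9, and C4 bears a carbonyl oxygen outside the ring that has no label. N9 has no partners beyond C6 and O5. C1 bears no hydrogen, and each of its two ring neighbours is a carbon with one hydrogen; one of these neighbours is bonded to the pyridine nitrogen. The ring carbon para to C1 is also bonded to the pyridine nitrogen, and it carries an amide nitrogen with a methyl group and an acetyl group.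

Two molecules stand on the product side. The isocyanate `CC(=O)N(C)c1cc[c:1]([N:9]=[C:6]=[O:8])cn1` has its isocyanate group, made up of N9, C6 and O8, on the pyridine carbon C1. Carbon dioxide `O=[C:4]=[O:5]` holds C4, O5 and the unlabelled oxygen. The new bond C1-N9 gives C1 a nitrogen partner in place of its carbon partner C6. The breaking of N9-O5 and C4-O8 opens the five-membered ring at two places. C6-O8 rises to a double bond, and O5-C4 rises to a double bond.

The geometries come from B3LYP-D3(BJ)/def2-SVP and stay the same at both levels; electronic energies in the gas phase are used throughout; a reaction energy is the difference between the separate, relaxed molecules of the two sides. This step's reaction energy reads -40.4 kcal/mol at B3LYP-D3(BJ)/def2-SVP and -43.6 kcal/mol at B3LYP-D3(BJ)/def2-TZVP; that is a shift of -3.2 kcal/mol. Over 256 counted steps of this class, shifts run from -4.5 kcal/mol to -3.5 kcal/mol in eight cases of ten, with a median of -3.9 kcal/mol; this step, one of those counted, lies over that span. On a further step of the class, take 3.9 kcal/mol off its reaction energy at B3LYP-D3(BJ)/def2-SVP to estimate the one at B3LYP-D3(BJ)/def2-TZVP; 0.6 kcal/mol is the margin, that span's farthest reach from its median; what the margin covers is the shift's spread among the counted steps, not the error of either level. Applied to this step, the rule turns -40.4 kcal/mol into -44.3 kcal/mol (less 3.9 kcal/mol); the value computed at B3LYP-D3(BJ)/def2-TZVP is -43.6 kcal/mol, 0.7 kcal/mol away, outside the margin.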